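A: Start with the drawing, `[H]/N=N/[C:3](N)=[CH:7]/[NH2:5]`. C3 carries an amino group and the diazenyl group, and it is double-bonded to C7. C7 carries H7 and the amino nitrogen N5.

B: And the product?

A: `[H]/N=N/[CH:3](N)[C-:7]=[NH2+:5]`. The former H7 now sits on C3. In the drawing C7 is left with a formal negative charge and N5 takes a formal positive one.

B: So which bonds change?

A: C7-H7 breaks and C3-H7 forms. C3-C7 drops to a single bond, and N5-C7 rises to a double bond. The whole step is `[H]/N=N/[C:3](N)=[CH:7]/[NH2:5]>>[H]/N=N/[CH:3](N)[C-:7]=[NH2+:5]`.

B: A hydrogen moving between two neighbouring carbons. What ring do the reacting atoms make at the saddle point?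

A: A ring of three atoms: C3, C7 and H7.

B: Then the question is how high the climb is. Where do you count from, and where were the geometries found?

A: The convention comes once: barriers are counted from the minimum at the reactant end of the path; unless something else is named they are given in electronic energy, in the gas phase, at B3LYP-D3(BJ)/def2-SVP.

B: Good. What does the geometry's own level say?

A: The calculation gives a 67.8 kcal/mol barrier in electronic energy above the minimum at the reactant end of the path at B3LYP-D3(BJ)/def2-SVP in the gas phase.

B: And where does the path end?

A: For the step as a whole the calculation gives a reaction energy of 46.5 kcal/mol in electronic energy between the minima at the two ends of the path at B3LYP-D3(BJ)/def2-SVP in the gas phase.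

B: That is one level. How far does the number move when the same structures are evaluated with another functional and the triple-zeta basis?

A: Take the two in turn. For the first, the calculation gives a 65.7 kcal/mol barrier in electronic energy above the minimum at the reactant end of the path at M06-2X/def2-TZVP//B3LYP-D3(BJ)/def2-SVP in the gas phase.

B: The shift against the starting value?

A: As the calculation has it, going from B3LYP-D3(BJ)/def2-SVP to M06-2X/def2-TZVP//B3LYP-D3(BJ)/def2-SVP, in electronic energy in the gas phase, lowers the barrier, counted from the minimum at the reactant end of the path, by 2.1 kcal/mol.

B: And its reaction energy?

A: There the calculation gives a reaction energy of 42.9 kcal/mol in electronic energy between the minima at the two ends of the path at M06-2X/def2-TZVP//B3LYP-D3(BJ)/def2-SVP in the gas phase.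

B: Now the other functional.

A: For that one the calculation gives a 63.7 kcal/mol barrier in electronic energy above the minimum at the reactant end of the path at ωB97M-V/def2-TZVP//B3LYP-D3(BJ)/def2-SVP in the gas phase.

B: Which way does that shift go, and by how much?

A: According to the calculation, going from B3LYP-D3(BJ)/def2-SVP to ωB97M-V/def2-TZVP//B3LYP-D3(BJ)/def2-SVP, in electronic energy in the gas phase, lowers the barrier, counted from the minimum at the reactant end of the path, by 4.1 kcal/mol.

B: And the end of the path?

A: For the product side the calculation gives a reaction energy of 39.7 kcal/mol in electronic energy between the minima at the two ends of the path at ωB97M-V/def2-TZVP//B3LYP-D3(BJ)/def2-SVP in the gas phase.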